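A: Start with the bonds. In `C=[C:5]1[C:7](=O)[NH:2][CH2:6]1` two ring bonds have to go: C7-C5 breaks and C6-N2 breaks. The other two ring bonds stay and change their character: C6-C5 rises to a double bond and N2-C7 rises to a double bond.

B: Let me read the ring. C5 carries the methylene group outside the ring and is joined to C7 and C6. C7 carries the oxygen and is joined to N2. N2 is joined to C6. That is a ring of four atoms, and the two bonds that break lie opposite each other.

A: Yes. What comes out is `C=[C:5]=[CH2:6]` from C5 and C6, and `[NH:2]=[C:7]=O` from C7 and N2. At the saddle point the reacting atoms form a ring of four atoms, the same four.

B: Then the open questions. How many stages does the path have? Where on it does the transition state lie? Which of the two breaking bonds has come further there? And how high is the climb?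

A: Two conventions before any number. On bonds, by bond order is meant the Wiberg bond order in the IAO basis, by charge the IAO charge. On energies, energies are given in electronic energy at B3LYP-D3(BJ)/def2-SVP in the gas phase, unless something else is named, and a barrier is counted from the minimum at the reactant end of the path.

B: Begin at the reactant end. Where do the two breaking bonds stand there?

A: Looking at the two opposite ring bonds, at 1% of the stretch of the path in which the bonds change the electronic energy at B3LYP-D3(BJ)/def2-SVP in the gas phase is 20.0 kcal/mol above the minimum at the reactant end of the path, with C7-C5 at 1.50 Å (bond order 0.94), C6-N2 at 1.77 Å (0.89).

B: Noted. Now the shape of the path as a whole.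

A: The path runs in one stage.

B: And each bond taken by itself, where does it pass the middle of its own change?

A: In the calculation C6-N2 reaches half of its change at 45% of the stretch of the path in which the bonds change, and C7-C5 reaches half of its change at 62% of that stretch.

B: Now the top. Where does it lie?

A: Computed, the transition state lies at 64% of that stretch. By another reading, judged by how far the bond changes have come, the transition state is late.

B: And what do the two bonds look like at that place?

A: There, at 64% of the stretch of the path in which the bonds change the electronic energy at B3LYP-D3(BJ)/def2-SVP in the gas phase is 62.0 kcal/mol above the minimum at the reactant end of the path, with C7-C5 at 1.87 Å (bond order 0.44), C6-N2 at 2.30 Å (0.19). As for the comparison you asked about, at the transition state, C7-C5 is less advanced than C6-N2.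

B: So how high is the climb?

A: The path's own answer is a barrier of 62.0 kcal/mol in electronic energy above the minimum at the reactant end of the path at B3LYP-D3(BJ)/def2-SVP in the gas phase. On the same geometries the second treatment yields a barrier of 64.6 kcal/mol in electronic energy above the minimum at the reactant end of the path at ωB97M-V/def2-TZVP//B3LYP-D3(BJ)/def2-SVP in the gas phase.

B: One place remains, the product end. What is left of the two ring bonds there, and where is the energy?

A: With the two fragments to look at, at 99% of the stretch of the path in which the bonds change the electronic energy at B3LYP-D3(BJ)/def2-SVP in the gas phase is 46.3 kcal/mol above the minimum at the reactant end of the path, with C7-C5 at 2.28 Å (bond order 0.09), C6-N2 at 2.45 Å (0.02).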